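Two bonds have to break in `C[C@@:5]1(C(F)(F)F)[CH2:9][C:1](=O)[O:4]1>>C[C:5](C(F)(F)F)=[CH2:9].O=[C:1]=[O:4]`: C9-C1 and C5-O4. The step drawn here, read from left to right, is a loss of carbon dioxide from a beta-lactone ([2+2] cycloreversion to an alkene). The reactant, `C[C@@:5]1(C(F)(F)F)[CH2:9][C:1](=O)[O:4]1`, is built on a four-membered ring of C5, C9, C1 and O4. C1 is the carbonyl carbon of the lactone: it carries an exocyclic oxygen through a double bond and is joined within the ring to O4 and to C9. O4 is the ring oxygen, held by single bonds to C1 and to C5. C9 is a methylene carbon with two hydrogens, bonded to C1 and to C5 and bearing no substituent. C5 is a quaternary carbon and, as drawn, a stereocentre: beside its ring bonds to O4 and C9 it bears a methyl group and a trifluoromethyl group. These two groups and the exocyclic oxygen are the only substituents on the ring that are not hydrogen. All four bonds that change are ring bonds, and they alternate around the ring. C9-C1 breaks and C5-O4 breaks, which parts the ring into a C5-C9 fragment and an O4-C1 fragment. The other two bonds stand in the reactant as single bonds, and no connection arises between atoms that were apart. C9-C5 rises to a double bond, and O4-C1 rises to a double bond. In the alkene `[CH2:9]=[C:5](C)C(F)(F)F`, the new double bond joins C9, now a terminal methylene, to C5, which keeps its methyl and trifluoromethyl groups and is no longer a stereocentre. C1 departs in `O=[C:1]=[O:4]`, bearing O4 and the former carbonyl oxygen. Barriers from the reactant at its lowest located minimum, in electronic energy, in the gas phase, on geometries optimised at B3LYP-D3(BJ)/def2-SVP. Between B3LYP-D3(BJ)/def2-SVP and B3LYP-D3(BJ)/def2-TZVP this step's barrier moves by -2.6 kcal/mol: from 40.0 kcal/mol to 37.4 kcal/mol. Its class, 166 steps computed alike, has a median of -3.1 kcal/mol for that change, with eight of ten from -3.9 kcal/mol to -2.3 kcal/mol: this step lies inside that span. What to allow for on a next step of this class computed alike: 0.8 kcal/mol around the barrier at B3LYP-D3(BJ)/def2-SVP with the class's median added, as in eight of ten or more of these steps. Held against this step: the sum, 36.9 kcal/mol, lies 0.5 kcal/mol from the barrier at B3LYP-D3(BJ)/def2-TZVP, 37.4 kcal/mol: inside the allowance.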